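Notes to self on what "the barrier" means for this cycloaddition. Start from the drawings. The dipole `Cl[C:9]#[N+:2][N-:1]c1ccccc1` carries a chlorine on C9 and a phenyl ring on N1, with N2 between them. The alkene `CO[CH:5]=[CH2:8]` has a methoxy group on C5, and C8 is a plain methylene end. In the product `CO[C@H:5]1[C:9](Cl)=[N:2][N:1](c2ccccc2)[CH2:8]1` C9-C5 forms and N1-C8 forms. The reacting atoms make a ring of five at the transition state.

The forecaster reasoned that the methoxy group would make C8 the nucleophilic end of the alkene. It reasoned that C9 would be the electrophilic end of the dipole and N1 the nucleophilic one. The pairing drawn here should therefore work against the polarisation of both partners, and the forecaster expected this to push the barrier up somewhat. It thought that the reactivity of both partners would still keep the climb limited. For the reaction energy, the forecaster argued that trading two pi bonds for two sigma bonds and quenching the charge-separated dipole should release a lot of energy.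

Convention for what comes next: unless something else is named, an energy here is an electronic energy at ωB97M-V/def2-TZVP on geometries from B3LYP-D3(BJ)/def2-SVP in the gas phase, and a barrier is counted from the separated molecules. For the saddle point the calculation gives a barrier in electronic energy above the separated molecules at ωB97M-V/def2-TZVP//B3LYP-D3(BJ)/def2-SVP in the gas phase that comes to 6.3 kcal/mol. The blind forecast of 12.0 kcal/mol for the barrier in electronic energy above the separated molecules at ωB97M-V/def2-TZVP//B3LYP-D3(BJ)/def2-SVP in the gas phase lies 5.7 kcal/mol over the calculated value. The whole step has a -71.2 kcal/mol reaction energy in electronic energy between the separate, relaxed molecules of the two sides at ωB97M-V/def2-TZVP//B3LYP-D3(BJ)/def2-SVP in the gas phase. On that quantity, the blind forecast of -52.0 kcal/mol for the reaction energy in electronic energy between the separate, relaxed molecules of the two sides at ωB97M-V/def2-TZVP//B3LYP-D3(BJ)/def2-SVP in the gas phase lies 19.2 kcal/mol over the calculated value.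

Now the kind of energy, one rung at a time. Going from electronic energy to electronic energy with zero-point energy at B3LYP-D3(BJ)/def2-SVP in the gas phase moves the barrier, counted from the separated molecules, by 0.7 kcal/mol, which counts as about the same. Going from electronic energy to enthalpy at B3LYP-D3(BJ)/def2-SVP in the gas phase moves the barrier, counted from the separated molecules, by 0.3 kcal/mol, which counts as about the same. The free energy of activation is the free-energy difference between the transition state and the chosen starting point, thermal and entropic terms included. With those terms in, I get a barrier in free energy (harmonic, 1 atm) above the separated molecules at ωB97M-V/def2-TZVP//B3LYP-D3(BJ)/def2-SVP in the gas phase that comes to 19.4 kcal/mol. Treating the low modes after Grimme leads to a barrier in free energy (low modes after Grimme, 1 atm) above the separated molecules at ωB97M-V/def2-TZVP//B3LYP-D3(BJ)/def2-SVP in the gas phase that comes to 20.2 kcal/mol. Changing the standard state leaves a barrier in free energy (low modes after Grimme, 1 M) above the separated molecules at ωB97M-V/def2-TZVP//B3LYP-D3(BJ)/def2-SVP in the gas phase that comes to 18.3 kcal/mol.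

Then the starting point of the count. The two partners form a complex, and from it the same saddle point has a barrier in electronic energy above the complex of the two partners at ωB97M-V/def2-TZVP//B3LYP-D3(BJ)/def2-SVP in the gas phase that comes to 11.5 kcal/mol. In free energy that zero yields a barrier in free energy (harmonic, 1 atm) above the complex of the two partners at ωB97M-V/def2-TZVP//B3LYP-D3(BJ)/def2-SVP in the gas phase that comes to 14.2 kcal/mol. At the level of the geometries, counted from the complex of the two partners the barrier in electronic energy at B3LYP-D3(BJ)/def2-SVP in the gas phase is 6.5 kcal/mol higher than counted from the separated molecules. Keep basis-set superposition in mind: with a double-zeta basis, partners that sit close use each other's basis functions, so the complex and the saddle point both come out a few kcal/mol too low relative to the separated molecules.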